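What stays put on both sides of this step is the whole skeleton: every bond, the one stereocentre, and the urea carbonyl that joins two rings. Here it is: `[CH2:3]1[N:7]([C:6](=[O:5])[N:1]2CCN(C[CH2:4]2)C(=O)C)[CH2:2]C[C@]1(S(=O)(=O)c1ccc(cc1)F)c1ccc(cc1)C(C(F)(F)F)(O)C(F)(F)F`. The neural network potential OrbMol v2 gave both geometries and energies. C6 carries O5 and two nitrogens: N1 of a piperazine whose far nitrogen bears an acetyl group, and N7 of a pyrrolidine. Neither urea nitrogen carries a hydrogen, and nothing ties the two halves together except C6. What happens here is a turn around the bond from carbon to nitrogen in a urea. The bond in play is C6-N7, and the pyrrolidine is the part that swings. N7 has two ring neighbours. C2 is a plain methylene attached to another methylene. C3 sits directly on the quaternary ring carbon, which holds a phenyl ring bearing a tertiary alcohol with trifluoromethyl groups, and a sulfonyl group leading to a fluorophenyl ring.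

The drawing leaves several things open. Which neighbour of N7 keeps O5 company at each end? Where do C2 and C3 sit at the top? Does the pyramid at N7 change along the way? Does the other urea bond stay still? What does the passage cost?

Take the sides first. The side of O5 is held by C2 at the outset and by C3 at the finish. At the top the torsion O5-C6-N7-C2 comes to 63°; it is about 5° at the outset and about 145° at the finish. At the top the torsion O5-C6-N7-C3 comes to -56°; it is about -130° at the outset and about -5° at the finish. At the top C2 and C3 straddle the carbonyl plane and lean toward O5. Next come the bonds of the carbonyl carbon. C6-N7 goes from 1.39 Å through 1.43 Å at the top to 1.38 Å. C6-O5 is 1.22 Å at all three points. The sum of the three bond angles at N7 is 343° at the outset, about 330° at the top and 353° at the finish. Then the partner on the piperazine side. N1-C6 turns as well on the way. The tilt about N1-C6, counted from flat, moves from about 30° through about 5° at the top to about 40°. At the top C6-N1 reads 1.35 Å; it is 1.37 Å at the outset and 1.38 Å at the finish.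

Before the cost, a word on the footing. OrbMol v2 approximates ωB97M-V with def2-TZVPD. Keep that in mind for the figures below. Gas-phase electronic energy is meant, measured from the starting form, except where stated. The swing from the outset over the top costs a barrier of 5.5 kcal/mol in electronic energy, and the same passage carries a free energy barrier of 5.5 kcal/mol at 298 K and one atmosphere (low modes after Grimme). The path was traced from a single starting conformer. The end lies at 0.4 kcal/mol in electronic energy against the start, which counts as level. In free energy at 298 K the end lies at 0.1 kcal/mol against the start. Just one of the two ways over the top was calculated.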